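`C[Si:7](C)(C)[CH2:9][C:2](c1c(F)c(F)c(F)c(F)c1F)=[O:5]`

Three methyl groups sit on Si7, and a benzene ring with five fluorine atoms sits on C2, in this reaction: `C[Si:7](C)(C)[CH2:9][C:2](c1c(F)c(F)c(F)c(F)c1F)=[O:5]>>C[Si:7](C)(C)[O:5][C:2](c1c(F)c(F)c(F)c(F)c1F)=[CH2:9]`. The step drawn here, read from left to right, is a 1,3-shift of a silyl group from carbon to oxygen.

What is the starting molecule? It is a ketone. Its carbonyl carbon C2 is double-bonded to O5 and singly bonded to two carbons: the methylene carbon C9 and one carbon of the ring. O5 bears nothing beyond C2.

What links the silicon to the carbonyl group? The link is C9, which bears two hydrogens and joins Si7 to C2. Si7 is therefore a trimethylsilyl silicon, with four carbon neighbours: the three methyl carbons and C9. As drawn, Si7 stands two bonds from C2 and three bonds from O5.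

What does the ring look like as drawn? It has six carbons. One of them is joined to C2, and each of the other five bears a fluorine atom.

Which bonds change? Si7-O5 forms and Si7-C9 breaks. C9-C2 rises to a double bond, and C2-O5 drops to a single bond. The methyl groups on Si7, the hydrogens on C9 and the ring on C2 keep their bonds.

What is new in the product? It is a silyl enol ether. O5 now bears Si7, and the silicon has three methyl groups and one oxygen as neighbours. C2 bears O5, the ring and a double bond to C9, a methylene end with no silicon on it.

Counted from the reactant at its lowest located minimum: electronic energies, gas phase, geometries from B3LYP-D3(BJ)/def2-SVP throughout. This step's barrier reads 34.1 kcal/mol at B3LYP/def2-SVP and 35.4 kcal/mol at B3LYP-D3(BJ)/def2-SVP, a move by +1.3 kcal/mol. Over 83 steps of the class, computed alike, that change has a median of +1.0 kcal/mol; its middle eight tenths run from +0.1 kcal/mol to +1.7 kcal/mol: this step lies inside that span. The barrier at B3LYP/def2-SVP with the class's median added came within 0.9 kcal/mol of the barrier at B3LYP-D3(BJ)/def2-SVP in eight of ten or more of these steps: allow for as much on a next step of the class. On this step itself 34.1 kcal/mol with the median added gives 35.1 kcal/mol, 0.3 kcal/mol from the 35.4 kcal/mol at B3LYP-D3(BJ)/def2-SVP: within that allowance; without the median added the miss is 1.3 kcal/mol; this step is itself among the 83 steps counted.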